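The reactant `C[C:8]1([N:7]=[CH2:9])[O:5][CH:2]1[C:4]#N` is a three-membered ring made of O5, C2 and C8. C8 carries a methyl group and, through N7, an exocyclic imine whose outer end is the methylene carbon C9. The other ring carbon, C2, carries one hydrogen and the cyano group, which is attached through C4. In the product `C/[C:8](=[N:7]/[CH2:9][C:4]#N)[CH:2]=[O:5]` the ring is gone. C8-O5 breaks, C2-C4 breaks, and C9-C4 forms, so the cyano group ends up on the former methylene carbon. Around these three events the multiple bonds are redrawn. C2-O5 rises to a double bond and gives an aldehyde. C8-N7 rises to a double bond. C9-N7 drops to a single bond. The reacting atoms O5, C2, C4, C9, N7 and C8 close a cycle of six at the saddle point.

What would one anticipate from the drawings alone? The forecaster reasoned that the imine nitrogen should help the ring to open, since positive character developing at C8 could spread over N7 and C9. It reasoned that C9 would thereby become a good place for the cyano carbon to land. The forecaster judged that a departure of the cyano group from C2 with nothing ready to receive it would be costly, so it expected the ring opening to come ahead of the transfer of C4. The forecaster pictured a single saddle point on a path that would nonetheless run in two stages, and it expected that saddle point to lie midway between the two motions. For the height, the forecaster thought that an unassisted rearrangement of this uneven kind should be expensive, and that ring opening and the nitrogen would temper the cost.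

Two conventions are needed to follow the computed path. For the energies, unless something else is named, an energy here is an electronic energy at B3LYP-D3(BJ)/def2-SVP in the gas phase, and a barrier is counted from the minimum at the reactant end of the path. For the bonding, the bond orders are of Wiberg's kind, in the IAO basis and the charges are IAO charges.

The ring bond is the natural place to start, and the calculation finds that C8-O5 reaches half of its change at 22% of the stretch of the path in which the bonds change. The two bonds of the migrating carbon C4 are treated next: C9-C4 reaches half of its change at 70% of that stretch, and C2-C4 reaches half of its change at 75% of that stretch. On the sequence of ring opening and carbon transfer, the blind forecast that C8-O5 would change before C9-C4 along the path holds: along the path C8-O5 changes before C9-C4.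

At the top of the profile the thing to inspect is how C4 is shared between its old partner C2 and its new partner C9, and what remains between C8 and O5. There, 63% into the stretch of the path in which the bonds change, the electronic energy at B3LYP-D3(BJ)/def2-SVP in the gas phase stands at 40.1 kcal/mol above the minimum at the reactant end of the path; C9-C4 is 2.07 Å long (bond order 0.33), C2-C4 is 1.65 Å long (0.75), C8-O5 is 2.25 Å long (0.14). The blind forecast that the transition state would be central holds: judged by how far the bond changes have come, the transition state is central. Regarding the form of the profile, the forecast that the path would run in two stages does not hold: the path has a single stage.

The climb itself amounts to a barrier of 40.1 kcal/mol in electronic energy above the minimum at the reactant end of the path at B3LYP-D3(BJ)/def2-SVP in the gas phase. A single-point evaluation on the same geometries yields a barrier of 48.4 kcal/mol in electronic energy above the minimum at the reactant end of the path at ωB97M-V/def2-TZVP//B3LYP-D3(BJ)/def2-SVP in the gas phase. Concerning the height, the blind forecast of 35.0 kcal/mol for the barrier in electronic energy above the minimum at the reactant end of the path at B3LYP-D3(BJ)/def2-SVP in the gas phase lies 5.1 kcal/mol under the calculated value.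

What is left to examine is the product end of the stretch, where the cyano carbon has its new partner and the question is how much contact with C2 and between C8 and O5 survives: 99% into the stretch of the path in which the bonds change, the electronic energy at B3LYP-D3(BJ)/def2-SVP in the gas phase stands at 1.0 kcal/mol above the minimum at the reactant end of the path; C9-C4 is 1.50 Å long (bond order 0.99), C2-C4 is 2.19 Å long (0.11), C8-O5 is 2.32 Å long (0.07).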